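Which bonds form and which break in `O=[CH:8][CH2:4]O.N/[CH:3]=[CH:10]/N>>N[C@H:3]([CH:8]=O)[C@H:10](N)[CH2:4]O`, the first reaction? Start with the left side. `O=[CH:8][CH2:4]O` is an aldehyde: C8 is the aldehyde carbon, C4 is the carbon that carries the hydroxyl group, and a single bond joins them. `N/[CH:3]=[CH:10]/N` is an alkene with one amino group on C3 and one on C10. C4-C8 breaks. C4-C10 forms and C8-C3 forms. C10-C3 drops to a single bond. Keep the pairing straight: C8 goes to C3 and C4 goes to C10, never crosswise. On the left, C3 has an amino nitrogen, a hydrogen and C10 as neighbours; on the right it has C8 as well. C8 trades C4 for C3, C4 trades C8 for C10, and each keeps its other groups.

Walk along the product, `N[C@H:3]([CH:8]=O)[C@H:10](N)[CH2:4]O`: the hydroxyl group sits on C4, C4 sits on C10, C10 on C3, C3 on C8, and C8 is still the aldehyde carbon. So the two alkene carbons end up between two carbons that were neighbours at the start, and the result is an open chain of four carbons. The aldehyde group, the hydroxyl group and both amino groups all come through intact. C3 and C10 each end up with four different groups, and the drawing gives each a defined configuration. Hydrogens in this reaction sit on C8, C4, the hydroxyl oxygen, C3, C10 and the two amino nitrogens, and every one of them stays on the atom it started on. The transition state has the reacting atoms in a ring of four atoms, C4, C8, C3 and C10 in that order, and each changing bond joins two neighbours in that ring.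

And which bonds form and break in `[NH:7]=[CH2:11].N#C[CH:9]=O>>N#C[C:9](=O)[NH:7][CH3:11]`, the second reaction? `[NH:7]=[CH2:11]` is an imine: N7 carries one hydrogen and a double bond to C11, a methylene end. `N#C[CH:9]=O` is an aldehyde: C9 bears the oxygen, a cyano group and H9. C9-H9 breaks. N7-C9 forms and C11-H9 forms. C11-N7 drops to a single bond. C9 trades H9 for N7, and H9 trades C9 for C11.

The product is `N#C[C:9](=O)[NH:7][CH3:11]`. C11 is now a methyl group on N7, and N7 keeps its own hydrogen. C9 holds the oxygen, the cyano group and N7, which makes it an amide carbon. The cyano group comes through intact, and so does the double bond from C9 to its oxygen. Hydrogens sit on C11, N7 and C9 at the start, with H9 the one on C9. Of these, H9 alone changes its partner. The transition state again has the reacting atoms in a ring of four atoms, C9, H9, C11 and N7 in that order, and each changing bond joins two neighbours in that ring.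

Side by side, nothing is lost in either drawing: every atom on the left appears on the right. In each drawing four atoms change their bonding, two bonds form, one bond breaks and one double bond drops to a single bond. Each reaction has an aldehyde on its left side. The aldehyde carbon gives up its carbon neighbour in the first reaction and its hydrogen in the second. The double bond given up joins two carbons in the first reaction and a carbon to a nitrogen in the second. The first product keeps its aldehyde group, and the second product has an amide group at that carbon.

Now the two drawings as a pair: in the second reaction a hydrogen is among the atoms whose bonds form or break, in the first reaction none is; both start from two molecules and end as one; the two are paired because their electronic barriers lie within 5.0 kcal/mol, their heavy atoms within three, they share no molecule and are not of one class.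

Each barrier is counted from the separated molecules; all stand at ωB97M-V/def2-TZVP on geometries from B3LYP-D3(BJ)/def2-SVP in the gas phase. A frequency calculation at B3LYP-D3(BJ)/def2-SVP gives the zero-point and thermal terms; the temperature is 298.15 K.

From electronic energy to free energy, the first reaction's barrier in kcal/mol reads 49.9 (electronic energy), 51.0 (zero-point energy added), 50.4 (enthalpy), 62.6 (free energy, harmonic, 1 atm), 61.1 (free energy, low modes after Grimme, 1 M).

From electronic energy to free energy, the second reaction's barrier in kcal/mol reads 53.6 (electronic energy), 53.6 (zero-point energy added), 52.5 (enthalpy), 64.9 (free energy, harmonic, 1 atm), 63.1 (free energy, low modes after Grimme, 1 M).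

At 298.15 K a move of the standard state from 1 atm to 1 M takes 1.9 kcal/mol (RT ln 24.46) off both free-energy barriers: two molecules become one saddle point in each reaction. The low modes' treatment after Grimme moves the first reaction's barrier by about +0.5 and the second's by about +0.1 kcal/mol in the last step, apart from the standard state.

In electronic energy the second reaction's barrier is the higher by 3.7 kcal/mol, in free energy (low modes after Grimme, 1 M) by 2.0 kcal/mol: the gap has shrunk by 1.7 kcal/mol. Zero-point energy gives +1.1, the step to enthalpy +0.5, the step to free energy -0.2 and the last step +0.3 kcal/mol to the first reaction's barrier less the second's; a plus raises the first reaction's barrier against the second's. No other step moves the gap as far as zero-point energy does; that step leads in 57 of every 100 pairs of this kind (a hydrogen at the changing bonds in one reaction alone; both from two molecules to one) chosen as this one is, computed alike, in which one step leads at all. Adding zero-point energy moves the second reaction's barrier by 0.0 and the first reaction's by +1.1 kcal/mol: the second reaction's step is the lower.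

C9-H9 is the bond of the aldehyde hydrogen in the second reaction as drawn, and it sits on the carbon that also bears the cyano group and the oxygen. Before anything changes the first reaction has ten bonds to hydrogen as drawn, the second four. Above 2,500 cm-1 the first reaction has ten modes in the two separate molecules and ten at the saddle point, the second four and three; in both the first count equals the number of bonds to hydrogen atoms; C9-H9, the one bond to hydrogen that breaks in the second reaction, stands beside one such mode that is missing at its saddle point; the first reaction has no bond to hydrogen that breaks and keeps every such mode. The first reaction's zero-point step has +0.1 from the modes above 2,500 cm-1 and +1.0 kcal/mol from all other modes together, the second's -4.0 and +4.0 kcal/mol: the part of the modes above 2,500 cm-1 is the lower in the second reaction. In the second reaction all other modes together give back about what the modes above 2,500 cm-1 take. The zero-point step is the lower where a hydrogen is among the atoms whose bonds form or break, as in 67 of 100 pairs of this kind; here every pair of the kind is counted, whichever step leads, and only the two zero-point steps are compared.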